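`CCC/[C:2](C)=[S+:5]/[O-:7].COC(=O)[CH:6]=[CH2:4]>>CCC[C@:2]1(C)[S:5][O:7][C@@H:6](C(=O)OC)[CH2:4]1`

`C/[C:2](CC#N)=[S+:5]\[O-:7].COC(=O)[CH:6]=[CH2:4]>>COC(=O)[C@H:6]1[O:7][S:5][C@:2](C)(CC#N)[CH2:4]1`

One class holds both reactions shown: taken from left to right as drawn, either one is a 1,3-dipolar cycloaddition of a sulfine (a thiocarbonyl oxide) to an alkene.

Only the group on C2 differs: the propyl member carries a propyl group there, the cyanomethyl member a cyanomethyl group. The left-hand side of each reaction holds two molecules. One is the sulfine, with C2 doubly bonded to S5, a positive charge on S5 and a negative charge on O7. The other is methyl acrylate, with a double bond between C4 and C6 and the ester group on C6. The right-hand side holds one neutral molecule, a ring of five atoms: C2, C4, C6, O7 and S5. Two bonds are new in both members. C2-C4 forms between the sulfine carbon and the methylene end of the alkene, and O7-C6 forms between the sulfine oxygen and the alkene carbon that bears the ester group. C2-S5 drops to a single bond, C4-C6 drops to a single bond, and the two formal charges are gone. The changed group stands directly on C2, an atom whose bonds change: on the left-hand side on the doubly bonded carbon of the sulfine, on the right-hand side on the ring carbon bonded to S5 and C4. In the cyanomethyl member, one methylene carbon links the cyano group to C2.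

Right-hand side less left-hand side, taken between the separate, relaxed molecules of the two sides: that is either member's reaction energy; reactants and products keep the structures optimised at B3LYP-D3(BJ)/def2-SVP, at whichever level their energy is computed; a difference of 1.0 kcal/mol or less is too close to call; above that, the lower reaction energy is the more negative or less positive one; what is compared throughout is the electronic reaction energy in the gas phase.

At B3LYP-D3(BJ)/def2-SVP the reaction energy of the propyl member is -34.5 kcal/mol and that of the cyanomethyl member -36.9 kcal/mol; the cyanomethyl member's reaction energy is the lower of the two, by 2.4 kcal/mol.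

At B3LYP-D3(BJ)/def2-TZVP the propyl member shows a reaction energy of -16.9 kcal/mol, the cyanomethyl member one of -20.3 kcal/mol; the cyanomethyl member's reaction energy is the lower of the two, by 3.4 kcal/mol.

The difference, the cyanomethyl member's reaction energy less the propyl member's, is itself a reaction energy: that of a formal exchange, the cyanomethyl member's reaction run forwards and the propyl member's run backwards.

The propyl member's reaction energy shifts by +17.6 kcal/mol between B3LYP-D3(BJ)/def2-SVP and B3LYP-D3(BJ)/def2-TZVP; the cyanomethyl member's shifts by +16.6 kcal/mol; with its sign, the difference is -2.4 kcal/mol before and -3.4 kcal/mol after the change, 1.0 kcal/mol apart.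

In this class, where 480 pairs of 376 reactions are counted, by size, reaction energies shift by 18.3 kcal/mol in the median and differences change by 0.6 kcal/mol; eight in ten differences change by no more than 1.5 kcal/mol; of 374 pairs with a lower member at B3LYP-D3(BJ)/def2-SVP, that member is still the lower at B3LYP-D3(BJ)/def2-TZVP in 329, the other one in 2, and the call is too close in 43; this pair was itself counted.

Looking ahead to the next pair of this class, estimate the difference at B3LYP-D3(BJ)/def2-TZVP by the one at B3LYP-D3(BJ)/def2-SVP; eight times out of ten the two lie within 1.5 kcal/mol; of the 374 ranked pairs the ranking survives in 329; the 0.6 kcal/mol of a difference compares with 18.3 kcal/mol for a reaction energy on its own: at least double; whether either level is right in itself, these counts do not say.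

In this pair the difference changes by 1.0 kcal/mol, within the rule's 1.5 kcal/mol; the ranking is the same both times: the cyanomethyl member lies lower at B3LYP-D3(BJ)/def2-SVP and at B3LYP-D3(BJ)/def2-TZVP.

How often such an estimate holds was counted on some computed cases of the class; for further cases it may hold less often.

With the geometries unchanged, a better level, ωB97M-V/def2-TZVP, gives reaction energies of -27.4 kcal/mol for the propyl member and -30.5 kcal/mol for the cyanomethyl member.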